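The ring in which the bonds change has five atoms, and the reaction as drawn names them: `c1csc([C:6]#[N+:9][O-:1])c1.CC[C:2]#[C:7]C>>CC[c:2]1[c:6](-c2cccs2)[n:9][o:1][c:7]1C`. C6, N9 and O1 come from `[O-:1][N+:9]#[C:6]c1cccs1`, where they stand in a row and C6 carries the thiophene ring. C2 and C7 come from `C[C:7]#[C:2]CC`, where C2 carries the ethyl group and C7 the methyl group. Two new bonds must form to close the ring: C6-C2 and O1-C7. As drawn, from left to right, this step is a 1,3-dipolar cycloaddition of a nitrile oxide to an alkyne.

How high is the climb to the saddle point, and can one number say it? What happens to that number when the starting point of the count moves, when the level moves, and when a solvent surrounds the molecules?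

The plainest count needs a convention. To begin with, energies are given in electronic energy at ωB97M-V/def2-TZVP//B3LYP-D3(BJ)/def2-SVP in the gas phase and a barrier is counted from the separated molecules, unless something else is named. For this saddle point the calculation finds a barrier of 15.3 kcal/mol at ωB97M-V/def2-TZVP//B3LYP-D3(BJ)/def2-SVP in the gas phase, in electronic energy, above the separated molecules.

From where else can the count start? The two molecules also form a complex, and that complex is a minimum at the reactant end of the path. The same saddle point then has a barrier of 20.5 kcal/mol at ωB97M-V/def2-TZVP//B3LYP-D3(BJ)/def2-SVP in the gas phase, in electronic energy, above the complex of the two partners.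

How far apart do the two zeros lie at the level that made the geometries? Counted from the complex of the two partners the barrier in electronic energy at B3LYP-D3(BJ)/def2-SVP in the gas phase is 7.1 kcal/mol higher than counted from the separated molecules. The depth of the complex is no sharp number here: in a double-zeta basis close partners borrow each other's basis functions, and that lowers both the complex and the transition state by a few kcal/mol against the separated molecules.

The next question leaves the zero alone and keeps every structure as it stands. What does each level make of these same geometries? With the saddle point and the minima on both sides kept as optimised at B3LYP-D3(BJ)/def2-SVP, the barrier in electronic energy above the separated molecules in the gas phase comes to 11.3 kcal/mol at B3LYP-D3(BJ)/def2-SVP, 16.5 kcal/mol at M06-2X/6-311+G(d,p), 15.1 kcal/mol at M06-2X/6-31G(d), 11.9 kcal/mol at PBE0-D3(BJ)/def2-SVP and 15.3 kcal/mol at ωB97M-V/def2-TZVP.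

How large is each shift, taken one comparison at a time? In the calculation, from B3LYP-D3(BJ)/def2-SVP to M06-2X/6-311+G(d,p)//B3LYP-D3(BJ)/def2-SVP the barrier, counted from the separated molecules, rises by 5.2 kcal/mol; both barriers are in electronic energy in the gas phase. Next comes the other basis set of that functional: from B3LYP-D3(BJ)/def2-SVP to M06-2X/6-31G(d)//B3LYP-D3(BJ)/def2-SVP the barrier, counted from the separated molecules, rises by 3.8 kcal/mol; both barriers are in electronic energy in the gas phase. Then comes the remaining level: from B3LYP-D3(BJ)/def2-SVP to PBE0-D3(BJ)/def2-SVP//B3LYP-D3(BJ)/def2-SVP the barrier, counted from the separated molecules, moves by 0.6 kcal/mol: the two values count as about the same; both barriers are in electronic energy in the gas phase.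

What does a surrounding solvent do to the count? For the first solvent, going from the gas phase to a conductor-like polarizable continuum model of acetonitrile at B3LYP-D3(BJ)/def2-SVP, in electronic energy, raises the barrier, counted from the separated molecules, by 1.5 kcal/mol. In its second model, going from the gas phase to the SMD (solvation model based on density) continuum model of acetonitrile at B3LYP-D3(BJ)/def2-SVP, in electronic energy, raises the barrier, counted from the separated molecules, by 2.3 kcal/mol. For the other solvent, going from the gas phase to a conductor-like polarizable continuum model of toluene at B3LYP-D3(BJ)/def2-SVP, in electronic energy, moves the barrier, counted from the separated molecules, by 0.9 kcal/mol: the two values count as about the same. In its second model, going from the gas phase to the SMD (solvation model based on density) continuum model of toluene at B3LYP-D3(BJ)/def2-SVP, in electronic energy, raises the barrier, counted from the separated molecules, by 2.3 kcal/mol.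

Where does the step lead? The ring closes to `CC[c:2]1[c:6](-c2cccs2)[n:9][o:1][c:7]1C`, in which N9 stays bonded to both C6 and O1, and the formal charges of the starting row of atoms are gone. The step has a -76.1 kcal/mol reaction energy at ωB97M-V/def2-TZVP//B3LYP-D3(BJ)/def2-SVP in the gas phase, in electronic energy, between the minima at the two ends of the path. The path shows a -69.9 kcal/mol reaction energy at B3LYP-D3(BJ)/def2-SVP in the gas phase, in electronic energy, between the minima at the two ends of the path.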